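`Clc1cccc([C:8]#[N+:1][O-:2])c1.C[C:9](C)=[CH2:4]`

Five atoms carry the whole change at the saddle point: C8, N1 and O2 of `[O-][N+]#Cc1cccc(Cl)c1` and C9 and C4 of `C=C(C)C` form the ring of reacting atoms. With labels the step is `Clc1cccc([C:8]#[N+:1][O-:2])c1.C[C:9](C)=[CH2:4]>>C[C:9]1(C)[C:8](c2cccc(Cl)c2)=[N:1][O:2][CH2:4]1`. In the first molecule C8 is tied to N1 by a triple bond, N1 bears a formal positive charge and O2 a formal negative one, and C8 also holds the chlorophenyl ring. In the second molecule C9 carries two methyl groups and is doubly bonded to the methylene end C4. Two bonds form: C8-C9 closes between the two substituted carbons, and O2-C4 closes between the oxygen and the methylene end. Within the partners, C8-N1 drops to a double bond and C9-C4 drops to a single bond. The product `CC1(C)CON=C1c1cccc(Cl)c1` has the two methyl groups on the ring carbon next to the one that bears the aryl group.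

The saddle point and the minima on both sides were optimised at B3LYP-D3(BJ)/def2-SVP in the gas phase; each of the other levels is a single point on those geometries. How high is the barrier at the geometry's own level, and what does the change to each other level do to it? As the convention for every energy below, barriers are counted from the separated molecules; unless something else is named they are given in electronic energy, in the gas phase, at B3LYP-D3(BJ)/def2-SVP.

The shifts come before the barriers themselves. With the same functional name and another basis set, in electronic energy in the gas phase, the change from B3LYP-D3(BJ)/def2-SVP to B3LYP/6-31G(d)//B3LYP-D3(BJ)/def2-SVP raises the barrier, counted from the separated molecules, by 7.0 kcal/mol (this shift includes the effect of dropping the dispersion correction). On that same basis set, in electronic energy in the gas phase, the change from B3LYP-D3(BJ)/def2-SVP to M06-2X/6-31G(d)//B3LYP-D3(BJ)/def2-SVP raises the barrier, counted from the separated molecules, by 3.3 kcal/mol. Two levels with a triple-zeta basis set remain. For one of them, in electronic energy in the gas phase, the change from B3LYP-D3(BJ)/def2-SVP to PBE0-D3(BJ)/def2-TZVP//B3LYP-D3(BJ)/def2-SVP raises the barrier, counted from the separated molecules, by 2.5 kcal/mol. For the other, in electronic energy in the gas phase, the change from B3LYP-D3(BJ)/def2-SVP to ωB97M-V/def2-TZVP//B3LYP-D3(BJ)/def2-SVP raises the barrier, counted from the separated molecules, by 4.0 kcal/mol.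

What, then, are the barriers themselves, level by level? In the same order of levels, on the geometries optimised at B3LYP-D3(BJ)/def2-SVP, the saddle point's and those of the minima on both sides, the barrier in electronic energy above the separated molecules in the gas phase comes to 13.2 kcal/mol at B3LYP-D3(BJ)/def2-SVP, 20.2 kcal/mol at B3LYP/6-31G(d), 16.5 kcal/mol at M06-2X/6-31G(d), 15.7 kcal/mol at PBE0-D3(BJ)/def2-TZVP and 17.2 kcal/mol at ωB97M-V/def2-TZVP.

The reaction energies are taken in that order too. The geometry's own level yields a reaction energy in electronic energy between the separate, relaxed molecules of the two sides at B3LYP-D3(BJ)/def2-SVP in the gas phase that comes to -39.8 kcal/mol. Next stands a reaction energy in electronic energy between the separate, relaxed molecules of the two sides at B3LYP/6-31G(d)//B3LYP-D3(BJ)/def2-SVP in the gas phase that comes to -34.7 kcal/mol. The third level has a reaction energy in electronic energy between the separate, relaxed molecules of the two sides at M06-2X/6-31G(d)//B3LYP-D3(BJ)/def2-SVP in the gas phase that comes to -50.0 kcal/mol. The fourth entry is a reaction energy in electronic energy between the separate, relaxed molecules of the two sides at PBE0-D3(BJ)/def2-TZVP//B3LYP-D3(BJ)/def2-SVP in the gas phase that comes to -43.2 kcal/mol. The series closes with a reaction energy in electronic energy between the separate, relaxed molecules of the two sides at ωB97M-V/def2-TZVP//B3LYP-D3(BJ)/def2-SVP in the gas phase that comes to -46.6 kcal/mol.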